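Read from the left of `O=[S@:8](C1CCCC1)[O:1][CH2:9][CH:3]=[CH2:4]>>O=[S@@:8](C1CCCC1)([CH2:4][CH:3]=[CH2:9])=[O:1]`, S8 carries a cyclopentyl group, an unlabelled oxygen drawn double, and O1, a singly bonded oxygen that bears the allyl chain. That chain runs from the methylene carbon C9 on O1 through C3, which carries one hydrogen, to the terminal methylene carbon C4, drawn double to C3.

As drawn, from left to right, this step is a [2,3] rearrangement of an allyl sulfinate to an allyl sulfone.

Which bonds change between these atoms? C9-O1 breaks, and C4-S8 forms as a new bond from the sulfur to the other end of the chain. C3-C9 rises to a double bond, while C4-C3 drops to a single bond. O1-S8 rises to a double bond.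

What stands on the right side of the drawing? There S8 has four neighbours: the cyclopentyl group, two oxygens drawn double, and C4. C4 is a methylene carbon between S8 and C3, and C9 is a terminal methylene carbon.

What do the reacting atoms make at the saddle point? S8, O1, C9, C3 and C4 form a ring of five atoms there.

Nothing was optimised in a solvent model: the gas-phase geometries are kept, and the energy in such a model is computed on them as they are; barriers are heights above the reactant at its lowest located minimum; the barriers told here are electronic energies, all at B3LYP-D3(BJ)/def2-SVP. For this step the calculation gives a barrier of 35.3 kcal/mol in the gas phase and of 33.3 kcal/mol in a conductor-like polarizable continuum model of toluene, a shift of -2.0 kcal/mol with the change of medium. Across the 96 steps counted in this class, the median shift of the barrier is -1.7 kcal/mol; eight of ten lie between -2.4 kcal/mol and -1.4 kcal/mol; this step, itself counted, lies within that span. With a further step of the class in view, the estimate of the barrier in the conductor-like model of toluene is the value in the gas phase less 1.7 kcal/mol; that estimate has a margin of 0.7 kcal/mol, the farthest that the span runs from its median; the margin is on the shift alone, not on how true the continuum model is. Worked through for this step, 35.3 kcal/mol less 1.7 kcal/mol equals 33.6 kcal/mol; in the conductor-like model of toluene the calculation finds 33.3 kcal/mol; the gap, 0.3 kcal/mol, lies inside the margin; the barrier in the gas phase, left as it is, lies 2.0 kcal/mol from the value computed in the conductor-like model of toluene.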